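The reactant `[H]/[N:7]=[C:5](/OC)[CH3:8]` is small enough to take in at once. C5 sits at the centre and carries three things: the methoxy oxygen, the methyl carbon C8, and a double bond to N7. N7 has only one hydrogen besides. In the product `C[O+]=[C-:5][NH:7][CH3:8]` the methyl group is on nitrogen. C5 is left with two neighbours, the oxygen and N7, and it is drawn with a formal negative charge against a positive oxygen.

Setting the two drawings side by side, the bookkeeping is short. C5-C8 breaks. C8-N7 forms. C5-N7 drops to a single bond, and the bond from C5 to the methoxy oxygen rises to a double bond. The methyl group changes its partner from C5 to the adjacent N7, so the three reacting atoms make a ring of three atoms at the transition state. The methoxy group and the hydrogen on N7 keep their places in both drawings.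

That leaves several questions. Where is the methyl carbon at the saddle point, near C5 or near N7? Has one of the two changing bonds come further than the other? What has become of the double bond between C5 and N7? And how much energy does it take to reach a product in which C5 has lost a substituent?

The data set of Grambow, Pattanaik and Green gives the saddle point and the energies at B97-D3/def2-mSVP: electronic energies in the gas phase, each side as the set optimised it. Ours, at B3LYP-D3(BJ)/def2-SVP on the set's geometries, are the bond orders (Wiberg, IAO basis), the IAO charges and any energy named at that level. The set checked that the motion of the imaginary mode fits the bonds that change, and it reports no path followed down from the saddle point.

For the position of the methyl group, the optimised saddle point has 1.48 Å for C8-N7 and 2.38 Å for C5-C8 at the transition state. For scale, the calculation finds C5-C8 at 1.51 Å in the reactant, and the new bond comes out with C8-N7 at 1.45 Å in the product. The bond orders speak to the same question, with a bond order of 0.99 for C8-N7 at the transition state and a bond order of 0.03 for C5-C8. On the comparison between the two: C8-N7 and C5-C8 are about equally far along at the transition state. As shares of the whole change, the two forming and breaking bonds have made 98% of their change in bond order on average at the transition state, and the transition state is late. The bond between the other two ring atoms shows a bond order of 1.06 for C5-N7 at the transition state.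

What about the carbon that gives up the methyl group? The charges have C5 with a charge of 0.35 e in the reactant and C5 with a charge of 0.02 e at the transition state.

Now the energies. Reaching this saddle point takes a 68.2 kcal/mol barrier above the reactant. Comparing the two sides gives a reaction energy of 36.8 kcal/mol. For the way back, with the methyl group returning from N7 to C5, the computed figure is a 31.4 kcal/mol reverse barrier above the product.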